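The bonds that have to be made in `C/[N+:4]([CH2-:7])=[CH:5]/[C:3](C)=[O:6].C[C:10]#[C:1]Br>>C[N:4]1[CH2:7][C:10](C)=[C:1](Br)[C@H:5]1[C:3](C)=[O:6]` are C5-C1 and C7-C10, and the structures as drawn show no bond broken outright. The step drawn here, read from left to right, is a 1,3-dipolar cycloaddition of an azomethine ylide to an alkyne.

The ylide `[CH2-:7]/[N+:4](C)=[CH:5]\[C:3](C)=[O:6]` has its two reacting carbons at C5 and C7, with N4 between them. N4 carries a formal positive charge, a methyl group, a double bond to C5 and a single bond to C7. C7 is a methylene end and carries the formal negative charge. C5 bears one hydrogen and an acetyl group, whose carbonyl carbon is C3 and whose oxygen is O6. The acetyl group therefore stands directly on a reacting atom, with C3 as the atom next to C5. The alkyne `C[C:10]#[C:1]Br` has C1 and C10 joined by a triple bond. C1 bears bromine, C10 bears a methyl group, and neither of these two carbons bears hydrogen.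

The pairing is read from the labels. C5-C1 forms between the carbon with the acetyl group and the carbon with the bromine. C7-C10 forms between the methylene end and the carbon with the methyl group. The C1-C10 triple bond is a double bond in the product `C[C:3](=[O:6])[C@@H:5]1[C:1](Br)=[C:10](C)[CH2:7][N:4]1C`, which still has bromine on C1 and the methyl group on C10. This product contains a five-membered ring of one nitrogen and four carbons. Going round it, N4 is joined to C7, C7 to C10, C10 to C1, C1 to C5, and C5 back to N4. N4 keeps its methyl group, carries no double bond in the product, and both formal charges are gone. C5 has three neighbours in the ylide and four in the product: N4, C1, C3 and its hydrogen. These four differ, and C5 is drawn as a stereocentre with one configuration. C7 likewise goes from three neighbours to four, while C1 and C10 each go from two to three. The acetyl group is drawn with C3 bonded to C5 and double-bonded to O6 on both sides of the equation. In the transition state of this step the carbonyl of the acetyl group is s-cis to the reacting N4-C5 double bond.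

A bond's progress is the share made of its change in Wiberg bond order from end to end of the path; the energies, electronic, in the gas phase, at B3LYP-D3(BJ)/def2-SVP, count from the complex of the two partners. The step has a barrier of 12.0 kcal/mol and a reaction energy of -60.6 kcal/mol. At the saddle point C5-C1 measures 2.50 Å (bond order 0.19) and C7-C10 measures 2.42 Å (bond order 0.22). On the mean the two forming bonds have come 21% of their way at the saddle point; the 123 steps of its class computed alike show a median of 21%, eight of ten between 15% and 23%: this step lies inside that span. Of these steps the half with a reaction energy of -67.2 kcal/mol or under has its saddle points at a median of 19%, the other half at 22%: in this class the bonds have come less far at the saddle points of the more downhill steps; this step is of the less downhill half. Its class beside two others computed alike, in the order of their median reaction energies; each gives that median and the median of how far the bonds have come at the saddle points: this step's own class, 123 steps: -67.2 kcal/mol, 21%; 415 steps of the kind a 1,3-dipolar cycloaddition of a nitrone to an alkene: -20.9 kcal/mol, 39%; 210 steps of the kind a Diels-Alder reaction of an azine with an alkene: -7.0 kcal/mol, 42%. On a next step of this step's class allow for 6 points to either side of the class's median: eight of ten or more of its steps lie within that; less far the more downhill that next step is. At the more reliable ωB97M-V/def2-TZVP the median reaction energy for the Diels-Alder reaction of an azine with an alkene would be about -13 kcal/mol in place of -7.0 kcal/mol.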